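`CO[B:9](OC)[C@@H:6]1[CH:2]=[CH:1][C:4](C)=[CH:7]1`

The boron atom B9 in `CO[B:9](OC)[C@@H:6]1[CH:2]=[CH:1][C:4](C)=[CH:7]1` carries two methoxy groups and is bonded to C6, a ring carbon that also bears a hydrogen. The ring of this reactant has five carbon atoms. C6 has C2 and C7 as its ring neighbours; C2 is doubly bonded to C1, C7 is doubly bonded to C4, and C4 carries the methyl group. In the product, `CO[B:9](OC)[C@H:2]1[CH:6]=[CH:7][C:4](C)=[CH:1]1`, the same boron atom stands on C2, which is bonded to C6 and C1. B9-C2 forms and B9-C6 breaks. C6-C7 rises to a double bond, and so does C1-C4. C2-C1 drops to a single bond, and so does C4-C7.

The step drawn here, read from left to right, is a [1,5]-sigmatropic shift of a boryl group around a cyclopentadiene ring. The two sides of this step are mirror images of one molecule, which a drawing without stereo marks does not show: the step is degenerate.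

How high is the saddle point between the two sides, and from which starting point is that height counted? How does the number change when the level of theory changes on fixed geometries? What energy separates the two ends of the path?

What follows is electronic energy at ωB97M-V/def2-TZVP on geometries from B3LYP-D3(BJ)/def2-SVP in the gas phase, with each barrier counted from the reactant at its lowest located minimum, wherever nothing else is named. For this saddle point the calculation finds a barrier that comes to 16.3 kcal/mol in electronic energy above the reactant at its lowest located minimum at ωB97M-V/def2-TZVP//B3LYP-D3(BJ)/def2-SVP in the gas phase. Another zero is the minimum at the reactant end of the path, a starting point of its own. The same saddle point then carries a barrier that comes to 14.9 kcal/mol in electronic energy above the minimum at the reactant end of the path at ωB97M-V/def2-TZVP//B3LYP-D3(BJ)/def2-SVP in the gas phase.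

The level of theory is the next thing to vary, with the structures held fixed. Level after level on the same structures (the saddle point and the minima on both sides, from B3LYP-D3(BJ)/def2-SVP), the barrier in electronic energy above the reactant at its lowest located minimum in the gas phase reads 16.4 kcal/mol at B3LYP-D3(BJ)/def2-SVP, 13.4 kcal/mol at PBE0-D3(BJ)/def2-SVP, 16.9 kcal/mol at ωB97X-D/def2-TZVP and 16.3 kcal/mol at ωB97M-V/def2-TZVP. Two comparisons take the geometry's own level as their reference. With B3LYP-D3(BJ)/def2-SVP as the reference, PBE0-D3(BJ)/def2-SVP//B3LYP-D3(BJ)/def2-SVP gives a barrier, counted from the reactant at its lowest located minimum, that is 3.0 kcal/mol lower, in electronic energy in the gas phase. The second comparison uses the same reference. With B3LYP-D3(BJ)/def2-SVP as the reference, ωB97X-D/def2-TZVP//B3LYP-D3(BJ)/def2-SVP moves the barrier, counted from the reactant at its lowest located minimum, by no more than 0.5 kcal/mol, in electronic energy in the gas phase: the two values count as about the same.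

Where does the step lead? The step ends with a reaction energy that comes to 0.0 kcal/mol in electronic energy between the minima at the two ends of the path at B3LYP-D3(BJ)/def2-SVP in the gas phase. The path also has a reaction energy that comes to 0.0 kcal/mol in electronic energy between the minima at the two ends of the path at ωB97M-V/def2-TZVP//B3LYP-D3(BJ)/def2-SVP in the gas phase.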